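Which bonds have to be broken and made on the way across `C[C@]1([N+](=O)[O-])C[C@@H:4]2[N:1]=[N:6][C@@:2]1(C)[N:3]=[N:7]2>>C[C@]1([N+](=O)[O-])C[CH:4]=[N:1][N:6]=[C:2]1C.[N:7]#[N:3]`?

As drawn, from left to right, this step is a retro-Diels-Alder loss of dinitrogen from the bicyclic adduct of an azine and an alkene.

The bonds to break are C2-N3 and N7-C4, and no atoms that stood apart become joined. The reactant is a bicyclic compound with C2 and C4 as bridgeheads, linked by three bridges of two atoms each. One bridge is N3 and N7, double-bonded to each other, with N3 on C2 and N7 on C4. The second is N1 and N6, also double-bonded to each other, with N6 on C2 and N1 on C4. The third is carbon: a methylene group on C4 and, on C2, a quaternary carbon bearing a methyl group and a nitro group. C2 itself carries a methyl group, and C4 a hydrogen. N3 and N7 leave as dinitrogen, with N3-N7 now a triple bond. N1-N6 drops to a single bond, while C2-N6 and C4-N1 each rise to a double bond. The product is a six-membered ring in which C2 bears the methyl group and C4 the hydrogen, each as the carbon of a carbon-nitrogen double bond.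

Gas phase, electronic energies, barriers from the reactant at its lowest located minimum; the geometries come from B3LYP-D3(BJ)/def2-SVP. This step's barrier is 8.8 kcal/mol at B3LYP-D3(BJ)/def2-SVP and 7.4 kcal/mol at B3LYP-D3(BJ)/def2-TZVP: it moves by -1.4 kcal/mol. The 376 steps of its class computed alike show -1.3 kcal/mol in the median for that change, eight of ten between -1.5 kcal/mol and -1.1 kcal/mol: this step lies inside that span. The barrier at B3LYP-D3(BJ)/def2-SVP with the class's median added came within 0.2 kcal/mol of the barrier at B3LYP-D3(BJ)/def2-TZVP in eight of ten or more of these steps: allow for as much on a next step of the class. For this step the sum of 8.8 kcal/mol and the median is 7.5 kcal/mol; the barrier at B3LYP-D3(BJ)/def2-TZVP is 7.4 kcal/mol, 0.1 kcal/mol away, within the allowance; without the median the distance is 1.4 kcal/mol. The 376 steps counted include this step.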